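At the reactant end of the path, before any bond has started to change, the two molecules are still separate, and the reaction as drawn is `Clc1ccc([C:8]#[N+:3][S-:4])cc1.CO[C:5]#[CH:6]>>CO[c:5]1[c:8](-c2ccc(Cl)cc2)[n:3][s:4][cH:6]1`. As drawn, from left to right, this step is a 1,3-dipolar cycloaddition of a nitrile sulfide to an alkyne.

The nitrile sulfide `[S-:4][N+:3]#[C:8]c1ccc(Cl)cc1` has a chain of three reacting atoms, C8, N3 and S4. C8 is triply bonded to N3, and N3 is singly bonded to S4. As drawn, N3 carries a formal positive charge and S4 a formal negative charge, and the molecule as a whole is neutral. C8 bears one other substituent, a para-chlorophenyl group, attached through a carbon of its six-membered ring; the chlorine atom stands on the ring carbon opposite that attachment. S4 is the terminal atom of the chain and bears no substituent. The alkyne `[CH:6]#[C:5]OC` has its triple bond between C5 and C6. C5 bears a methoxy group, joined through its oxygen atom, and C6 bears a hydrogen atom, which makes this a terminal alkyne. Each partner therefore has two different ends: on one side a carbon with an aryl group and a bare sulfur, on the other a carbon with oxygen on it and a carbon with hydrogen on it.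

In this step two bonds form, C8-C5 and S4-C6. The drawn pairing joins the aryl-bearing carbon to the methoxy-bearing carbon, and the sulfur to the hydrogen-bearing carbon. No bond breaks. The C8-N3 and C5-C6 links remain between the same atoms, each drawn as a triple bond in its reactant and as a ring bond in the product. The product `CO[c:5]1[cH:6][s:4][n:3][c:8]1-c1ccc(Cl)cc1` is a five-membered ring of C5, C8, N3, S4 and C6, and N3 remains bonded to S4 within it. Its drawing has no formal charges. On the ring, the para-chlorophenyl group on C8 and the methoxy group on C5 stand on neighbouring carbons. C6 keeps its hydrogen atom and lies between C5 and S4, while N3 lies between C8 and S4 and, like S4, bears no substituent.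

Counted from the complex of the two partners, the energies are electronic, at B3LYP-D3(BJ)/def2-SVP in the gas phase; how far a bond has come is measured by the share made of its change in Wiberg bond order from end to end of the path. 15.8 kcal/mol is the barrier, -78.9 kcal/mol the reaction energy. The saddle point has C8-C5 at 2.31 Å (bond order 0.22) and S4-C6 at 2.75 Å (bond order 0.23). At the saddle point the two forming bonds have come 19% of their way on the mean; its class, 205 steps computed alike, has a median of 18%, with eight of ten from 16% to 20%: this step lies at the upper edge of that span, within a point of its end. Cut in two at their median reaction energy, -75.4 kcal/mol, these steps part so: the more downhill half has its saddle points at a median of 17%, the other half at 19%: in this class the bonds have come less far at the saddle points of the more downhill steps; this step is of the more downhill half. From class to class: of the 87 classes computed alike, the third whose median reaction energies are the most downhill (-107.9 kcal/mol to -31.5 kcal/mol) has its classes' saddle points at a median of 27%, the middle third 39%, the third at the uphill end (-9.5 kcal/mol to +39.7 kcal/mol) 51%; this step's class, at -75.4 kcal/mol, is of the first third; for related steps textbooks know this direction, the more downhill the earlier the saddle point, as the Hammond postulate. Eight of ten or more of the steps of this step's class keep within 2 points of its median; allow for as much on a next step of the class; less far the more downhill that next step is. B3LYP-D3(BJ)/def2-SVP puts this step's reaction energy too high: on the same geometries ωB97M-V/def2-TZVP gives -86.8 kcal/mol. At ωB97M-V/def2-TZVP the median reaction energy for this step's class would be about -83 kcal/mol in place of -75.4 kcal/mol.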